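Notes to self, one hydrogen on the move. Bonds to make and break, read off `C[Si](C)(C)/[CH:4]=[C:8](Cl)/[CH:6]=[CH:5]\[CH:10]=[CH:3]/[CH3:1]>>C[Si](C)(C)[CH2:4]/[C:8](Cl)=[CH:6]\[CH:5]=[CH:10]/[CH:3]=[CH2:1]`: H1-C4 forms and H1-C1 breaks. Walk the chain from one end to the other: C1, C3, C10, C5, C6, C8, C4, seven carbons, with the chlorine on C8 and the trimethylsilyl group on C4. In the reactant, H1 belongs to C1, the methyl end of the chain. In the product, the former H1 belongs to C4, the carbon bearing the silicon, and C1 is a terminal methylene. The drawing moves the double bonds along the chain as well: C1-C3, C10-C5 and C6-C8 rise to a double bond, while C3-C10, C5-C6 and C8-C4 drop to a single bond.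

As drawn, from left to right, this step is a [1,7]-sigmatropic hydrogen shift.

Open questions for now: how high does the saddle point stand above the reactant, what becomes of that number when the same structures go to other levels of theory, does a continuum medium move it, and how do the two ends of the path stand relative to each other? One saddle point can be quoted as several different numbers, all correct, so the convention comes first. Barriers are counted from the reactant at its lowest located minimum; unless something else is named they are given in electronic energy, in the gas phase, at ωB97M-V/def2-TZVP//B3LYP-D3(BJ)/def2-SVP.

The saddle point stands at a 25.5 kcal/mol barrier in electronic energy above the reactant at its lowest located minimum at ωB97M-V/def2-TZVP//B3LYP-D3(BJ)/def2-SVP in the gas phase.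

Next: what do other levels make of the identical geometries? With the saddle point and the minima on both sides kept as optimised at B3LYP-D3(BJ)/def2-SVP, the barrier in electronic energy above the reactant at its lowest located minimum in the gas phase comes to 18.8 kcal/mol at B3LYP-D3(BJ)/def2-SVP, 17.0 kcal/mol at PBE0-D3(BJ)/def2-SVP, 21.3 kcal/mol at ωB97X-D/def2-SVP and 25.5 kcal/mol at ωB97M-V/def2-TZVP. Two of these can be set directly against the level that produced the geometries. For the first, in electronic energy in the gas phase, the change from B3LYP-D3(BJ)/def2-SVP to PBE0-D3(BJ)/def2-SVP//B3LYP-D3(BJ)/def2-SVP lowers the barrier, counted from the reactant at its lowest located minimum, by 1.8 kcal/mol. For the second, in electronic energy in the gas phase, the change from B3LYP-D3(BJ)/def2-SVP to ωB97X-D/def2-SVP//B3LYP-D3(BJ)/def2-SVP raises the barrier, counted from the reactant at its lowest located minimum, by 2.5 kcal/mol.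

Final variable on my list is the medium, with two continuum models for each of two solvents. Does a continuum around the molecule move the saddle point relative to the reactant? Starting with acetonitrile, going from the gas phase to a conductor-like polarizable continuum model of acetonitrile at B3LYP-D3(BJ)/def2-SVP, in electronic energy, moves the barrier, counted from the reactant at its lowest located minimum, by 0.3 kcal/mol, which counts as about the same. With its other model, going from the gas phase to the SMD (solvation model based on density) continuum model of acetonitrile at B3LYP-D3(BJ)/def2-SVP, in electronic energy, moves the barrier, counted from the reactant at its lowest located minimum, by 0.2 kcal/mol, which counts as about the same. Turning to toluene, going from the gas phase to a conductor-like polarizable continuum model of toluene at B3LYP-D3(BJ)/def2-SVP, in electronic energy, moves the barrier, counted from the reactant at its lowest located minimum, by 0.2 kcal/mol, which counts as about the same. With its other model, going from the gas phase to the SMD (solvation model based on density) continuum model of toluene at B3LYP-D3(BJ)/def2-SVP, in electronic energy, moves the barrier, counted from the reactant at its lowest located minimum, by 0.2 kcal/mol, which counts as about the same.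

That leaves where the step leads, from the methyl end in the reactant to the terminal methylene in the product. The step shows a 2.6 kcal/mol reaction energy in electronic energy between the minima at the two ends of the path at B3LYP-D3(BJ)/def2-SVP in the gas phase. It also has a 2.1 kcal/mol reaction energy in electronic energy between the minima at the two ends of the path at ωB97M-V/def2-TZVP//B3LYP-D3(BJ)/def2-SVP in the gas phase.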